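Question: for the rearrangement `C[C@H:9](C/[N:3]=[N:5]\O)[CH:2]=O>>C[C@@H:9]1C[N:3]1[N:5](O)[CH:2]=O`, what did a forecast made from the structures alone say about the barrier, the two new bonds and the place of the transition state, and what does the calculation give for each?

The forecaster could see the reactant `C[C@@H:9]([CH:2]=O)C/[N:3]=[N:5]\O` and the product `C[C@@H:9]1C[N:3]1[N:5](O)[CH:2]=O`, the list of bonds that change, and the level and medium of the calculation. It could see no energy, no distance and no bond order. The drawn structures say this much. C9 carries a methyl group, a formyl group through C2, and a methylene group that leads on to N3. N3 is doubly bonded to N5, and N5 bears a hydroxyl group. In the product the formyl carbon sits on N5, and N3 is joined to C9, so a three-membered ring of C9, the methylene carbon and N3 has closed. C9-N3 forms, C2-N5 forms, C9-C2 breaks. The reacting atoms C9, C2, N5 and N3 form a ring of four atoms at the transition state.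

The forecaster reasoned that a carbon-carbon single bond would have to be broken with no leaving group and no solvent to help. It thought that closing a small ring in the same step should add to the cost, so it expected a very demanding climb. The forecaster judged the formyl carbon to be electrophilic, so that the lone pair on N5 could approach it readily. The forecaster therefore expected both new bonds to be partly made at the saddle point, and it expected the bond to the formyl carbon to be the shorter of the two. The forecaster argued that an amide-type bond would be won at the price of the carbon-carbon bond and the small ring, so that the two ends should be roughly balanced in energy. From that balance it expected a transition state placed centrally between reactant and product.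

Now the calculation, beginning with geometry. The optimised saddle point has a single imaginary frequency of 695i cm-1. The ring-closing contact comes out as a C9-N3 distance of 2.09 Å at the transition state, on its way to a C9-N3 distance of 1.47 Å at the product end of the path. The blind forecast of 2.05 Å for C9-N3 at the transition state is 0.04 Å shorter than the calculated value and counts as a hit. For the bond that carries the formyl group onto nitrogen, the saddle point shows a C2-N5 distance of 1.81 Å, and the product has a C2-N5 distance of 1.39 Å at the product end of the path. On this second distance, the blind forecast of 1.95 Å for C2-N5 at the transition state is 0.14 Å longer than the calculated value and counts as a hit. The bond that is given up stands at a C9-C2 distance of 1.52 Å at the reactant end of the path and at a C9-C2 distance of 2.33 Å at the transition state.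

How high is the climb? A word on conventions: what follows is electronic energy at M06-2X/def2-TZVP on geometries from B3LYP-D3(BJ)/def2-SVP in the gas phase wherever nothing else is named, with each barrier counted from the minimum at the reactant end of the path. Two other levels are available for the same geometries, namely a barrier of 87.4 kcal/mol in electronic energy above the minimum at the reactant end of the path at B3LYP-D3(BJ)/def2-SVP in the gas phase and a barrier of 92.9 kcal/mol in electronic energy above the minimum at the reactant end of the path at ωB97M-V/def2-TZVP//B3LYP-D3(BJ)/def2-SVP in the gas phase. The reference value is a barrier of 91.1 kcal/mol in electronic energy above the minimum at the reactant end of the path at M06-2X/def2-TZVP//B3LYP-D3(BJ)/def2-SVP in the gas phase. As to the height, the blind forecast of 56.0 kcal/mol for the barrier in electronic energy above the minimum at the reactant end of the path at M06-2X/def2-TZVP//B3LYP-D3(BJ)/def2-SVP in the gas phase lies 35.1 kcal/mol under the calculated value. The two ends of the path are separated by a reaction energy of 21.2 kcal/mol in electronic energy between the minima at the two ends of the path at M06-2X/def2-TZVP//B3LYP-D3(BJ)/def2-SVP in the gas phase. At this level the reaction is more uphill than the rough balance between the two ends that the forecaster expected.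

How far have the bonds come at the saddle point? For what follows, charges are IAO charges and bond orders are Wiberg bond orders in the IAO basis, at B3LYP-D3(BJ)/def2-SVP. In the calculation, C9-N3 has made 31% of its change in bond order at the transition state, and C2-N5 has made 40% of its change in bond order. For the breaking bond, C9-C2 has made 71% of its change in bond order. Over the three, on average the three forming and breaking bonds stand at 47% of their change in bond order. Regarding the position on the path, the blind forecast that the transition state would be central holds: the transition state is central.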